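What does this open-chain molecule with a charged carbon and a charged nitrogen become when its ends meet, and how high is the barrier to that closure?

Let us start with the groups on the reacting atoms, as drawn in `CC(C)C[C-:1]([CH:5]=[CH2:4])[N+:3]#[C:7]C>>CC(C)C[C:1]1=[CH:5][CH2:4][C:7](C)=[N:3]1`. The step drawn here, read from left to right, is a 1,5-electrocyclisation of a C-vinyl nitrile ylide.

Take the left-hand structure slowly. C1 carries the formal negative charge, and three groups stand on it: an isobutyl group, a vinyl group made of C5 and C4, and the nitrogen N3. N3 carries the formal positive charge. It stands between C1 and C7, has no other neighbour, and its link to C7 is drawn as a triple bond. C7 has a methyl group as its one further substituent. C5 bears one hydrogen, and C4, the terminal carbon of the vinyl group, bears two. No bond inside the isobutyl group or the methyl group changes as drawn.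

Now follow the chain of reacting atoms: C4, C5, C1, N3, C7. Its two ends are C4 and C7, and in the reactant these two carbons are not joined. C7-C4 is the new bond, and it closes the chain on itself. C1-C5, drawn as a single bond in the reactant, rises to a double bond. C5-C4, the double bond of the vinyl group, drops to a single bond. The triple bond at C7 becomes a double bond to N3, and the formal charges on C1 and N3 are gone from the drawing.

The product is a neutral five-membered ring of four carbons and one nitrogen, with the isobutyl group on C1, the methyl group on C7, and C4 now a ring methylene.

Counted from the reactant at its lowest located minimum; in this class one molecule passes through the saddle point; all at B3LYP-D3(BJ)/def2-SVP, geometries and harmonic frequencies too, as an ideal gas at 298.15 K and 1 atm. Added here are the changes in zero-point energy and thermal enthalpy and the entropy term, which is minus the temperature times the change in entropy. In electronic energy 13.0 kcal/mol, in free energy 13.0 kcal/mol: this reaction's correction comes to 0.0 kcal/mol. 66 reactions of the class are counted: their median correction is +0.7 kcal/mol, and four of five run from -0.2 kcal/mol to +1.0 kcal/mol; here it lies inside that range. Among these reactions a correction of +0.7 kcal/mol brought the electronic barrier to the one in free energy, within a margin of 0.9 kcal/mol, in at least four cases in five. For this reaction the sum is 13.7 kcal/mol, the computed barrier 13.0 kcal/mol: a gap of 0.7 kcal/mol, inside the margin.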